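`C[Si](C)(C)[C@H:7]1[CH:5]=[CH:2][O:8]1>>C[Si](C)(C)/[CH:7]=[CH:5]/[CH:2]=[O:8]`

`C[Si](C)(C)O[C@H:7]1[CH:5]=[CH:2][O:8]1>>C[Si](C)(C)O/[CH:7]=[CH:5]/[CH:2]=[O:8]`

Read from left to right, both reactions drawn here are of one class: each is a four-electron ring opening of a 2H-oxete.

The single change between the two structures is one group: a trimethylsilyl group in the trimethylsilyl member, a trimethylsiloxy group in the trimethylsiloxy member. Each reactant is a four-membered ring of O8, C2, C5 and C7, with a double bond between C2 and C5; C7 is a stereocentre carrying one hydrogen. In both reactions O8-C7 breaks, and no bond forms between atoms that were unconnected. O8-C2 rises to a double bond, C5-C7 rises to a double bond, and C2-C5 drops to a single bond. The changed group sits directly on C7, an atom of the breaking bond, attached through silicon in the trimethylsilyl member and through oxygen in the trimethylsiloxy member. Each product is an open-chain unsaturated aldehyde, with C2 as the aldehyde carbon and C7, still bearing the group, at the other end of the chain.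

Every barrier below is an electronic energy at B3LYP-D3(BJ)/def2-SVP; the two barriers have one kind of zero: the reactant at its lowest located minimum; which barrier is the lower is said only for gaps over 1.0 kcal/mol; the energies in both media rest on the geometries optimised in the gas phase. In the gas phase, the trimethylsilyl member has a barrier of 25.4 kcal/mol and the trimethylsiloxy member one of 9.8 kcal/mol, a gap of 15.6 kcal/mol with the trimethylsiloxy member as the lower. The trimethylsilyl member's barrier stands at 24.1 kcal/mol and the trimethylsiloxy member's at 8.3 kcal/mol in a conductor-like polarizable continuum model of acetonitrile: the trimethylsiloxy member has the lower one, by 15.8 kcal/mol. Going from the gas phase to the conductor-like model of acetonitrile, the barrier of the trimethylsilyl member moves by -1.3 kcal/mol, that of the trimethylsiloxy member by -1.5 kcal/mol; with its sign, as the trimethylsiloxy member's barrier less the trimethylsilyl member's, the gap reads -15.6 kcal/mol and then -15.8 kcal/mol: a move of 0.2 kcal/mol. Among 368 counted pairs that 264 reactions of the class form, the same change of medium moves a barrier by 1.8 kcal/mol in the median and a pair's gap by 0.4 kcal/mol, sizes without sign; eight of ten gaps move by 0.9 kcal/mol or less; of the 296 pairs whose gap is called in the gas phase, the order is kept in the conductor-like model of acetonitrile by 287, turned round by none and too close to call for 9; this pair is among those counted. Should a further pair of this class come up, the estimate of the gap in the conductor-like model of acetonitrile is the gap in the gas phase, to within 0.9 kcal/mol in eight cases of ten; a single barrier is another matter: its median move, 1.8 kcal/mol, is at least twice the gap's, 0.4 kcal/mol; none of these numbers says how accurate the continuum model is. This pair's own move of the gap, 0.2 kcal/mol, lies within the 0.9 kcal/mol of eight in ten; and the order stands: the lower barrier is the trimethylsiloxy member's in the gas phase and in the conductor-like model of acetonitrile.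

How often such an estimate holds was counted on some computed cases of the class; for further cases it may hold less often.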